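When people quote "the barrier" of this step, which number do they actually mean?

Let us read the drawing together first: `C[C:2]1=[C:6](c2ccc(C(F)(F)F)cc2)[CH2:5][S:9](=O)(=O)[CH2:1]1>>C[C:2]([C:6](c1ccc(C(F)(F)F)cc1)=[CH2:5])=[CH2:1].O=[S:9]=O`. The reactant holds a five-membered ring. In it, S9 carries two oxygens and is bonded to C1 and C5, and each of these two methylene carbons has two hydrogens. C1 is bonded to C2, which bears a methyl group. C5 is bonded to C6, which bears a phenyl ring with a trifluoromethyl group at its para position. C2 and C6 are joined by the ring's double bond. On the right stand the diene, carrying the same methyl group and aryl ring, and sulfur dioxide. C5-S9 and C1-S9 break, C5-C6 and C2-C1 each rise to a double bond, and C6-C2 drops to a single bond.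

The step drawn here, read from left to right, is a cheletropic loss of sulfur dioxide from a 3-sulfolene to a diene.

How high is the saddle point between these two ends? In which kind of energy is its height given? And from where is it counted?

Unless something else is named, an energy here is an electronic energy at ωB97M-V/def2-TZVP on geometries from B3LYP-D3(BJ)/def2-SVP in the gas phase, and a barrier is counted from the reactant at its lowest located minimum.

On that footing, the calculation assigns the step a barrier in electronic energy above the reactant at its lowest located minimum at ωB97M-V/def2-TZVP//B3LYP-D3(BJ)/def2-SVP in the gas phase that comes to 35.0 kcal/mol.

Now bring in the vibrations. With zero-point energy included, the step shows a barrier in electronic energy with zero-point energy above the reactant at its lowest located minimum at ωB97M-V/def2-TZVP//B3LYP-D3(BJ)/def2-SVP in the gas phase that comes to 33.0 kcal/mol. Seen as a shift, going from electronic energy to electronic energy with zero-point energy at B3LYP-D3(BJ)/def2-SVP in the gas phase lowers the barrier, counted from the reactant at its lowest located minimum, by 2.0 kcal/mol.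

Enthalpy is the next kind of energy. The enthalpy of activation is the heat content of the saddle point minus that of the reactant, with vibrational and thermal terms included. This step has a barrier in enthalpy above the reactant at its lowest located minimum at ωB97M-V/def2-TZVP//B3LYP-D3(BJ)/def2-SVP in the gas phase that comes to 33.4 kcal/mol.

Free energy comes next, and the step carries a barrier in free energy (harmonic, 1 atm) above the reactant at its lowest located minimum at ωB97M-V/def2-TZVP//B3LYP-D3(BJ)/def2-SVP in the gas phase that comes to 32.4 kcal/mol.

What about the low modes? Their treatment after Grimme yields a barrier in free energy (low modes after Grimme, 1 atm) above the reactant at its lowest located minimum at ωB97M-V/def2-TZVP//B3LYP-D3(BJ)/def2-SVP in the gas phase that comes to 32.5 kcal/mol.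

The standard state is the remaining choice. The harmonic treatment then gives a barrier in free energy (harmonic, 1 M) above the reactant at its lowest located minimum at ωB97M-V/def2-TZVP//B3LYP-D3(BJ)/def2-SVP in the gas phase that comes to 32.4 kcal/mol. With the Grimme treatment, the step has a barrier in free energy (low modes after Grimme, 1 M) above the reactant at its lowest located minimum at ωB97M-V/def2-TZVP//B3LYP-D3(BJ)/def2-SVP in the gas phase that comes to 32.5 kcal/mol.

And the starting point of the count? This step begins from one molecule, and the end of the path is a starting point of its own. From there the step shows a barrier in electronic energy above the minimum at the reactant end of the path at ωB97M-V/def2-TZVP//B3LYP-D3(BJ)/def2-SVP in the gas phase that comes to 35.0 kcal/mol.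

Where does the step lead?

The step shows a 0.9 kcal/mol reaction energy in electronic energy between the minima at the two ends of the path at B3LYP-D3(BJ)/def2-SVP in the gas phase.

The path has a 14.8 kcal/mol reaction energy in electronic energy between the minima at the two ends of the path at ωB97M-V/def2-TZVP//B3LYP-D3(BJ)/def2-SVP in the gas phase.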